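I need the bonds that change in `C=C[N:6]=[N+:8]=[N-:3].C/[CH:1]=[CH:4]/[N+](=O)[O-]>>C=C[N:6]1[N:8]=[N:3][C@H:1](C)[C@H:4]1[N+](=O)[O-]`. N6-C4 has to form, and N3-C1 has to form. Nothing is drawn as broken outright. N6-N8 drops to a single bond. C4-C1 drops to a single bond. I check the substituents next: N6 carries the vinyl group, C4 the nitro group, C1 the methyl group. The new ring of the product holds five atoms: N6, N8, N3, C1 and C4. The step drawn here, read from left to right, is a 1,3-dipolar cycloaddition of an azide to an alkene.

That settles what happens to the structures. Now the energies. How high is the pass between the separated molecules and the ring? How far beneath them does the product lie? How much do those two numbers differ from one level to the next?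

The saddle point and the minima on both sides were optimised at B3LYP-D3(BJ)/def2-SVP, in gas phase. At the saddle point the reacting atoms form a ring of five atoms. Every other level is a single point on those structures. I start with the geometry's own level. Unless the sentence names something else, read every energy as electronic energy at B3LYP-D3(BJ)/def2-SVP in the gas phase and every barrier as measured from the separated molecules. The calculation gives a 13.7 kcal/mol barrier at B3LYP-D3(BJ)/def2-SVP in the gas phase, in electronic energy, above the separated molecules. For the whole step it has a reaction energy of -29.5 kcal/mol at B3LYP-D3(BJ)/def2-SVP in the gas phase, in electronic energy, between the separate, relaxed molecules of the two sides.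

Now I change the basis set alone and take B3LYP-D3(BJ)/6-31G(d). This single point yields a 12.5 kcal/mol barrier at B3LYP-D3(BJ)/6-31G(d)//B3LYP-D3(BJ)/def2-SVP in the gas phase, in electronic energy, above the separated molecules. The step carries a reaction energy of -30.4 kcal/mol at B3LYP-D3(BJ)/6-31G(d)//B3LYP-D3(BJ)/def2-SVP in the gas phase, in electronic energy, between the separate, relaxed molecules of the two sides. Set against B3LYP-D3(BJ)/def2-SVP, B3LYP-D3(BJ)/6-31G(d)//B3LYP-D3(BJ)/def2-SVP lowers the barrier, counted from the separated molecules, by 1.2 kcal/mol; both barriers are in electronic energy in the gas phase.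

Another basis set: B3LYP-D3(BJ)/def2-TZVP. I get a 17.9 kcal/mol barrier at B3LYP-D3(BJ)/def2-TZVP//B3LYP-D3(BJ)/def2-SVP in the gas phase, in electronic energy, above the separated molecules. The step now carries a reaction energy of -23.0 kcal/mol at B3LYP-D3(BJ)/def2-TZVP//B3LYP-D3(BJ)/def2-SVP in the gas phase, in electronic energy, between the separate, relaxed molecules of the two sides. Set against B3LYP-D3(BJ)/def2-SVP, B3LYP-D3(BJ)/def2-TZVP//B3LYP-D3(BJ)/def2-SVP raises the barrier, counted from the separated molecules, by 4.2 kcal/mol; both barriers are in electronic energy in the gas phase.

I hold that basis set and swap the method, beginning with PBE0-D3(BJ)/def2-TZVP. The saddle point stands at a 16.7 kcal/mol barrier at PBE0-D3(BJ)/def2-TZVP//B3LYP-D3(BJ)/def2-SVP in the gas phase, in electronic energy, above the separated molecules. For the step I note a reaction energy of -32.0 kcal/mol at PBE0-D3(BJ)/def2-TZVP//B3LYP-D3(BJ)/def2-SVP in the gas phase, in electronic energy, between the separate, relaxed molecules of the two sides. Set against B3LYP-D3(BJ)/def2-SVP, PBE0-D3(BJ)/def2-TZVP//B3LYP-D3(BJ)/def2-SVP raises the barrier, counted from the separated molecules, by 3.0 kcal/mol; both barriers are in electronic energy in the gas phase.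

The next method on that basis set is ωB97M-V/def2-TZVP. The saddle point comes to a 19.8 kcal/mol barrier at ωB97M-V/def2-TZVP//B3LYP-D3(BJ)/def2-SVP in the gas phase, in electronic energy, above the separated molecules. The step comes to a reaction energy of -33.0 kcal/mol at ωB97M-V/def2-TZVP//B3LYP-D3(BJ)/def2-SVP in the gas phase, in electronic energy, between the separate, relaxed molecules of the two sides. Set against B3LYP-D3(BJ)/def2-SVP, ωB97M-V/def2-TZVP//B3LYP-D3(BJ)/def2-SVP raises the barrier, counted from the separated molecules, by 6.1 kcal/mol; both barriers are in electronic energy in the gas phase.

One level remains, with a basis set of its own: ωB97X-D/6-311+G(d,p). I write down a 19.3 kcal/mol barrier at ωB97X-D/6-311+G(d,p)//B3LYP-D3(BJ)/def2-SVP in the gas phase, in electronic energy, above the separated molecules. Beside it goes a reaction energy of -33.0 kcal/mol at ωB97X-D/6-311+G(d,p)//B3LYP-D3(BJ)/def2-SVP in the gas phase, in electronic energy, between the separate, relaxed molecules of the two sides. Set against B3LYP-D3(BJ)/def2-SVP, ωB97X-D/6-311+G(d,p)//B3LYP-D3(BJ)/def2-SVP raises the barrier, counted from the separated molecules, by 5.6 kcal/mol; both barriers are in electronic energy in the gas phase.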